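The opening thought on seeing `Br[C:9]([CH:4]=[CH2:3])=[CH2:8].FC(F)(F)c1cccc([CH:5]=[O:1])c1>>FC(F)(F)c1cccc([C@@H:5]2[CH2:8][C:9](Br)=[CH:4][CH2:3][O:1]2)c1` is of four carbons of a bromine-bearing chain and the two atoms of an aldehyde carbonyl closing into one new ring. The step drawn here, read from left to right, is a hetero-Diels-Alder reaction of a diene with a heterodienophile. Partner A is `[CH2:3]=[CH:4][C:9](=[CH2:8])Br`, which bears C3, C4, C8 and C9, and partner B is `[O:1]=[CH:5]c1cccc(C(F)(F)F)c1`, which bears O1 and C5. Reading the drawing, two bonds form, C8-C5 and C3-O1. C9-C4 rises to a double bond, while C8-C9, C4-C3 and C5-O1 each drop to a single bond. The bromine stays on C9, and the aryl ring stays on C5.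

The forecaster reasoned that the carbonyl bond would be strong and that the oxygen would be a reluctant partner in the ring. The forecaster thought the trifluoromethyl group should make the aldehyde a better acceptor, but it judged that a real cost would remain. The barrier would carry that cost. The forecaster reasoned that the attack would run from C8 onto the carbonyl carbon C5. It inferred that C8-C5 should be the more developed bond at the transition state, and it expected C3-O1 to lag behind. The transition state should stand roughly midway between reactants and product.

Now to the calculation, where the saddle point is the exo one, with the reacting atoms in a ring of six. The optimised structure has C8-C5 measuring 2.12 Å at the transition state. The forecast of 2.10 Å for C8-C5 turned out 0.02 Å too short, which counts as a hit. On the oxygen side it has C3-O1 measuring 1.95 Å. The forecast of 2.30 Å for C3-O1 turned out 0.35 Å too long. For scale, the finished ring has C8-C5 measuring 1.54 Å at the product end of the path and C3-O1 measuring 1.41 Å.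

A bench chemist wants to see the bonding next, and here bond orders are Wiberg bond orders in the IAO basis and charges are IAO charges, at B3LYP-D3(BJ)/def2-SVP. The two new bonds show a bond order of 0.43 for C8-C5 at the transition state and a bond order of 0.40 for C3-O1. The four-carbon chain carries a bond order of 1.41 for C8-C9, a bond order of 1.41 for C9-C4 and a bond order of 1.43 for C4-C3. The carbonyl carries a bond order of 1.42 for C5-O1. C8-C5 stands at 45% of its change in bond order, and C3-O1 stands at 41% of its change in bond order. The two forming bonds have made 43% of their change in bond order on average, and the calculation adds a synchronicity of 0.96 at the transition state. The blind forecast that the transition state would be central holds: the saddle point is central. The path has a single stage, and along the path C8-C5 and C3-O1 change together.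

Charges can be read atom by atom. At the diene end, -0.27 e on C3 at the reactant end of the path stands beside -0.11 e on C3 at the transition state. At the oxygen, -0.38 e on O1 at the reactant end of the path stands beside -0.43 e on O1 at the transition state. At the carbonyl carbon, 0.25 e on C5 at the reactant end of the path stands beside 0.15 e on C5 at the transition state.

The frontier orbitals of the two molecules come next, with the HOMO of partner A at -6.8 eV at B3LYP-D3(BJ)/def2-SVP and the LUMO of partner B at -2.3 eV at B3LYP-D3(BJ)/def2-SVP. The gap from the HOMO of partner B to the LUMO of partner A at B3LYP-D3(BJ)/def2-SVP, 6.2 eV, is larger than the gap from the HOMO of partner A to the LUMO of partner B at B3LYP-D3(BJ)/def2-SVP, 4.4 eV.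

That leaves the energies, the part that decides whether a chemist bothers to try the reaction. Unless something else is named, barriers are counted from the separated molecules and given in electronic energy, in the gas phase, at PBE0-D3(BJ)/def2-TZVP//B3LYP-D3(BJ)/def2-SVP. Bending the molecules into shape is the price of reaching the saddle point, and the electronic distortion energy of partner B at B3LYP-D3(BJ)/def2-SVP in the gas phase, 11.9 kcal/mol, is smaller than that of partner A, 27.4 kcal/mol. The 27.4 kcal/mol of electronic energy to distort partner A, the 11.9 kcal/mol of electronic energy to distort partner B and the electronic interaction energy of -19.2 kcal/mol between them add up to the barrier of 20.1 kcal/mol in electronic energy above the separated molecules at B3LYP-D3(BJ)/def2-SVP in the gas phase. A check with a polar medium comes next: going from the gas phase to a conductor-like polarizable continuum model of acetonitrile at B3LYP-D3(BJ)/def2-SVP, in electronic energy, raises the barrier, counted from the separated molecules, by 1.1 kcal/mol. For the whole ring closure, the calculation has a -28.9 kcal/mol reaction energy at PBE0-D3(BJ)/def2-TZVP//B3LYP-D3(BJ)/def2-SVP in the gas phase, in electronic energy, between the separate, relaxed molecules of the two sides. For the height of the climb, with the saddle point and the minima on both sides kept as optimised at B3LYP-D3(BJ)/def2-SVP, the barrier in electronic energy above the separated molecules in the gas phase comes to 20.1 kcal/mol at B3LYP-D3(BJ)/def2-SVP, 23.3 kcal/mol at B3LYP-D3(BJ)/def2-TZVP, 22.0 kcal/mol at M06-2X/6-31G(d), 23.6 kcal/mol at ωB97X-D/def2-SVP and 20.1 kcal/mol at PBE0-D3(BJ)/def2-TZVP. The blind forecast of 24.0 kcal/mol for the barrier in electronic energy above the separated molecules at PBE0-D3(BJ)/def2-TZVP//B3LYP-D3(BJ)/def2-SVP in the gas phase turned out 3.9 kcal/mol too high.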